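The hydroxymethyl member: `CC(=O)/[CH:2]=[N+:8](/C)[O-:9].OC[C:5]#[CH:1]>>CC(=O)[C@@H:2]1[N:8](C)[O:9][C:5](CO)=[CH:1]1`

The methoxy member: `CC(=O)/[CH:2]=[N+:8](/C)[O-:9].CO[C:5]#[CH:1]>>CO[C:5]1=[CH:1][C@@H:2](C(C)=O)[N:8](C)[O:9]1`

The two reactions shown share their class: either one, taken from left to right as drawn, is a 1,3-dipolar cycloaddition of a nitrone to an alkyne.

One group separates the two reactions: the hydroxymethyl member carries a hydroxymethyl group where the methoxy member carries a methoxy group. On the left-hand side of each reaction stand two separate molecules. One is the nitrone, the same in both members, with C2 double-bonded to N8 and with N8 bonded to O9; N8 bears a formal positive charge and O9 a formal negative one. The other is a terminal alkyne, with C1 triple-bonded to C5. On the right-hand side of each reaction stands one molecule, built around a five-membered ring of C2, N8, O9, C5 and C1. That ring holds two bonds that the left-hand side lacks: C2-C1 forms and O9-C5 forms. C2-N8 drops to a single bond, and C1-C5 drops to a double bond. The formal charges on N8 and O9 are gone. The changed group sits directly on C5, an atom whose bonds change, on both sides of each reaction. In the hydroxymethyl member it is joined to C5 through its carbon, and in the methoxy member through its oxygen. On the right-hand side of the methoxy member, C5 bears two oxygens: O9 and the group's own.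

Either member's reaction energy is a difference between the separate, relaxed molecules of the two sides: right-hand side less left-hand side; the four numbers rest on the structures optimised at B3LYP-D3(BJ)/def2-SVP; lower means further towards the negative; at 1.0 kcal/mol or less apart, two reaction energies are too close to call; gas phase and electronic energy are common to the four reaction energies.

Taken at B3LYP-D3(BJ)/def2-SVP, the reaction energy is -49.5 kcal/mol in the hydroxymethyl member's case and -57.2 kcal/mol in the methoxy member's; the methoxy member's reaction energy is the lower of the two, by 7.7 kcal/mol.

At B3LYP-D3(BJ)/def2-TZVP, -42.9 kcal/mol is computed as the reaction energy of the hydroxymethyl member, -51.1 kcal/mol as that of the methoxy member; the two differ by 8.2 kcal/mol, with the methoxy member the lower.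

The methoxy member's reaction energy less the hydroxymethyl member's equals the energy of an exchange on paper, in which the methoxy member's reaction runs forwards and the hydroxymethyl member's backwards.

As the level changes, the hydroxymethyl member's reaction energy shifts by +6.6 kcal/mol, the methoxy member's by +6.1 kcal/mol; that takes the difference from -7.7 kcal/mol to -8.2 kcal/mol: a change of 0.5 kcal/mol.

In this class, where 482 pairs of 461 reactions are counted, a pair's difference changes by a median of 0.6 kcal/mol, against 7.5 kcal/mol for a reaction energy alone, both as sizes; in eight pairs out of ten the change is 1.1 kcal/mol or less; of 315 pairs with a lower member at B3LYP-D3(BJ)/def2-SVP, that member is still the lower at B3LYP-D3(BJ)/def2-TZVP in 285, the other one in none, and the call is too close in 30; this pair is one of the pairs counted for the class.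

For a pair of the class that was not counted, the difference at B3LYP-D3(BJ)/def2-TZVP can be put equal to the one at B3LYP-D3(BJ)/def2-SVP, a rule that is off by 1.1 kcal/mol or less eight times out of ten; the ranking is kept in 285 of 315 ranked pairs; one reaction energy alone shifts by 7.5 kcal/mol in the median, at least double the 0.6 kcal/mol of a difference; what is measured is the change of level, not the error of either level.

Carried over unchanged, this pair's difference would be off by 0.5 kcal/mol, within the 1.1 kcal/mol allowed; at B3LYP-D3(BJ)/def2-SVP as at B3LYP-D3(BJ)/def2-TZVP, the lower reaction energy belongs to the methoxy member.

How often such an estimate holds was counted on some computed cases of the class; for further cases it may hold less often.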